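`COC(=O)C[C:3](C)([CH3:4])[O:1][C:8](SC)=[S:9]`

A ring of six atoms, H4, C4, C3, O1, C8 and S9, is where the bonds of this step change. The case under discussion is drawn as `COC(=O)C[C:3](C)([CH3:4])[O:1][C:8](SC)=[S:9]>>COC(=O)C[C:3](C)=[CH2:4].CS[C:8](=[O:1])[SH:9]`. The step drawn here, read from left to right, is a Chugaev elimination.

On the left of that drawing, C3 bears four groups: O1, a methyl group, the methylene arm that leads to the methyl ester, and C4, a second methyl carbon, which holds H4. O1 links C3 to C8, and C8 carries S9 as a thiocarbonyl sulfur along with a methylthio group. The ester group and the methylthio group both stand outside the ring.

The drawing fixes the changes of connection. Two bonds break, H4-C4 and C3-O1, and one forms, H4-S9. In the drawn products, C4-C3 rises to a double bond, O1-C8 rises to a double bond and C8-S9 drops to a single bond. One product holds the new carbon-carbon double bond and the ester group; the other holds O1, S9 and H4.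

What the drawing leaves open can be put as questions. Does the path pass through an intermediate? At the saddle point, how far has the cleavage of C3-O1 come, and how far the passage of H4 from C4 to S9? Which atom of the ring takes up charge on the way?

Along the path the bonds change in one stage. The optimised saddle point, with a single imaginary frequency of 275i cm-1, has lengths of 1.92 Å for H4-S9 and 1.20 Å for H4-C4 and 2.21 Å for C3-O1 at the transition state. Set against that stand H4-C4 measuring 1.10 Å at the reactant end of the path and C3-O1 measuring 1.47 Å.

Charges are IAO charges and bond orders are Wiberg bond orders in the IAO basis, at B3LYP-D3(BJ)/def2-SVP. On that measure, C3-O1 stands at 75% of its change in bond order at the transition state, while H4-C4 stands at 32% of its change in bond order. In the same structure, H4-S9 stands at 27% of its change in bond order. Along the path C3-O1 changes before H4-S9, and along the path H4-C4 and H4-S9 change together.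

Where between reactant and product does this structure lie? On average the three forming and breaking bonds stand at 45% of their change in bond order at the transition state, and the saddle point is central.

The charge question turns to the two ends of the breaking carbon-oxygen bond. The oxygen end carries -0.32 e on O1 at the reactant end of the path and then -0.47 e on O1 at the transition state. The carbon end carries 0.25 e on C3 at the reactant end of the path and then 0.26 e on C3 at the transition state.

That leaves the height of the barrier and the end of the step. What follows is free energy (harmonic, 1 atm) at ωB97M-V/def2-TZVP on geometries from B3LYP-D3(BJ)/def2-SVP in the gas phase, with each barrier counted from the reactant at its lowest located minimum, wherever nothing else is named. The calculation gives a 29.9 kcal/mol barrier at ωB97M-V/def2-TZVP//B3LYP-D3(BJ)/def2-SVP in the gas phase, in free energy (harmonic, 1 atm), above the reactant at its lowest located minimum. For the end of the step, it places a -7.7 kcal/mol reaction energy at ωB97M-V/def2-TZVP//B3LYP-D3(BJ)/def2-SVP in the gas phase, in free energy (harmonic, 1 atm), between the separate, relaxed molecules of the two sides.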